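I begin with the bonds to make and break. In `C[C@@H:9]([C:2](C1CC1)=[O:1])[Si:3](C)(C)C>>C/[CH:9]=[C:2](\C1CC1)[O:1][Si:3](C)(C)C`, Si3-O1 forms and Si3-C9 breaks. Those are the two bonds that I must follow. I go through the atoms one by one. Si3 carries three methyl groups on both sides of the arrow, and its remaining bond is the one in play. C9 has four different neighbours on the left: a methyl carbon, a hydrogen, C2 and Si3. On the right it keeps three of them. The hydrogen and the methyl group stay bonded to C9. O1 has one neighbour on the left, C2, joined by a double bond. On the right it has two, C2 and Si3. C2 holds the cyclopropyl ring on both sides. No carbon-carbon bond of that ring is touched in the drawing. C2-O1 drops to a single bond. C9-C2 rises to a double bond. C9 and O1 both hang on C2, so Si3 crosses a chain of three atoms: C9, C2, O1. So the silicon leaves C9 and ends on O1.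

The step drawn here, read from left to right, is a 1,3-shift of a silyl group from carbon to oxygen.

That settles the bookkeeping. What remains is the path, and for that I need my terms fixed. What follows is electronic energy at B3LYP-D3(BJ)/def2-SVP in the gas phase wherever nothing else is named, with each barrier counted from the minimum at the reactant end of the path. Bond orders are Wiberg bond orders in the IAO basis and charges are IAO charges.

I put my eye on Si3 and its distances to C9 and O1. At 1% of the stretch of the path in which the bonds change the electronic energy at B3LYP-D3(BJ)/def2-SVP in the gas phase is 10.7 kcal/mol above the minimum at the reactant end of the path, with Si3-O1 at 2.52 Å (bond order 0.07), Si3-C9 at 1.97 Å (0.77). I keep those two bonds in view, Si3-C9 and Si3-O1.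

Where does the transition state lie? The transition state lies at 53% of the stretch of the path in which the bonds change. How far have Si3-C9 and Si3-O1 changed in bond order at the transition state? The two forming and breaking bonds have made 55% of their change in bond order at the transition state, on average: by that measure (under 40% early, over 60% late) it is central; where it lies on the way, in per cent of the stretch, is another measure. Along the path the bonds change in one stage. How high is the pass at the transition state? I get a barrier of 30.7 kcal/mol in electronic energy above the minimum at the reactant end of the path at B3LYP-D3(BJ)/def2-SVP in the gas phase. Next to it I put a barrier of 27.5 kcal/mol in electronic energy above the minimum at the reactant end of the path at ωB97M-V/def2-TZVP//B3LYP-D3(BJ)/def2-SVP in the gas phase.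

I turn back to Si3 and the two atoms it is shared between, O1 and C9. At 74% of the stretch of the path in which the bonds change the electronic energy at B3LYP-D3(BJ)/def2-SVP in the gas phase is 24.9 kcal/mol above the minimum at the reactant end of the path, with Si3-O1 at 1.83 Å (bond order 0.59), Si3-C9 at 2.53 Å (0.12). At 74% of that stretch the path is not yet at its end: the energy there lies 32.6 kcal/mol above the minimum at the product end of the path. I close with a reaction energy in electronic energy between the minima at the two ends of the path at B3LYP-D3(BJ)/def2-SVP in the gas phase that comes to -7.7 kcal/mol.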